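One bond has to be made in `CO[C:1](=[CH2:5])[CH-:7][N+:9]#[C:2]C>>CO[C:1]1=[CH:7][N:9]=[C:2](C)[CH2:5]1`, namely C2-C5, and no bond is drawn as broken. C2 and C5 stand at the two ends of an open chain that runs from C5 through C1, C7 and N9 to C2. C5 is the methylene end of the double bond on C1, and C1 also bears the methoxy group. C2 carries the methyl group and is triply bonded to N9. The other bonds along the chain are redrawn: C1-C5 drops to a single bond, C7-C1 rises to a double bond, and C2-N9 is drawn triple on the left and double on the right. The formal charges on C7 and N9 are gone from the right-hand side. The product is a five-membered ring with no formal charge.

The step drawn here, read from left to right, is a 1,5-electrocyclisation of a C-vinyl nitrile ylide.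

The structures leave several questions open. How high does the saddle point between these two ends lie? How much does that height depend on the level of theory applied to one fixed set of geometries? And where does the path end in energy?

A barrier becomes a number once its convention is fixed. What follows is electronic energy at ωB97M-V/def2-TZVP on geometries from B3LYP-D3(BJ)/def2-SVP in the gas phase wherever nothing else is named, with each barrier counted from the reactant at its lowest located minimum. For the step as drawn, the calculation arrives at a barrier in electronic energy above the reactant at its lowest located minimum at ωB97M-V/def2-TZVP//B3LYP-D3(BJ)/def2-SVP in the gas phase that comes to 13.6 kcal/mol.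

What happens when the structures stay in place and the level of theory alone is exchanged? On the geometries optimised at B3LYP-D3(BJ)/def2-SVP, the saddle point's and those of the minima on both sides, the barrier in electronic energy above the reactant at its lowest located minimum in the gas phase comes to 15.7 kcal/mol at B3LYP-D3(BJ)/def2-SVP, 14.5 kcal/mol at PBE0-D3(BJ)/def2-TZVP, 15.5 kcal/mol at ωB97X-D/def2-SVP and 13.6 kcal/mol at ωB97M-V/def2-TZVP. Each of the other levels can also be read against the one that supplied the geometries. In electronic energy in the gas phase, the change from B3LYP-D3(BJ)/def2-SVP to PBE0-D3(BJ)/def2-TZVP//B3LYP-D3(BJ)/def2-SVP lowers the barrier, counted from the reactant at its lowest located minimum, by 1.2 kcal/mol. Likewise, in electronic energy in the gas phase, the change from B3LYP-D3(BJ)/def2-SVP to ωB97X-D/def2-SVP//B3LYP-D3(BJ)/def2-SVP moves the barrier, counted from the reactant at its lowest located minimum, by 0.2 kcal/mol, which counts as about the same.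

The last question concerns where the step leads. The optimised ends show a -44.8 kcal/mol reaction energy in electronic energy between the minima at the two ends of the path at B3LYP-D3(BJ)/def2-SVP in the gas phase. The same ends show a -52.7 kcal/mol reaction energy in electronic energy between the minima at the two ends of the path at ωB97M-V/def2-TZVP//B3LYP-D3(BJ)/def2-SVP in the gas phase.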